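The forecaster had the drawn structures, the bonds that change, the level, the medium and the question in front of it, and that was all; it had seen no energy, no length and no charge from the calculation. The step as drawn is `CO/[CH:8]=[CH:5]/[CH:9]=[CH2:1].C/[N:6]=[CH:4]/C1CC1>>CO[C@@H:8]1[CH:5]=[CH:9][CH2:1][N:6](C)[C@@H:4]1C1CC1`. As drawn, from left to right, this step is a hetero-Diels-Alder reaction of a diene with a heterodienophile. Partner A is `[CH2:1]=[CH:9]/[CH:5]=[CH:8]/OC`, which bears C1, C5, C8 and C9, and partner B is `C/[N:6]=[CH:4]/C1CC1`, which bears C4 and N6.

Reading the drawing, the four carbons of partner A run in a chain from C8 through C5 and C9 to C1, and the methoxy group sits on C8. In partner B, N6 carries a methyl group and C4 carries the cyclopropyl ring. Two bonds form, C8-C4 and C1-N6, and a ring of six atoms closes. C4-N6 drops to a single bond, C8-C5 and C9-C1 drop to single bonds, and C5-C9 rises to a double bond. The methoxy group stays on C8 and the cyclopropyl ring stays on C4, so these two groups end up on neighbouring ring carbons.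

The forecaster reasoned that the methoxy group would make C1 the nucleophilic end of the diene. It reasoned that joining C1 to N6 and C8 to C4 would be the less favourable orientation electronically. The forecaster argued that partner B would need an activating group or a Lewis acid to be a good dienophile. The forecaster assumed that bringing two molecules into one would add a further cost to the barrier in free energy. The forecaster concluded that the transition state would be central, given a methoxy-bearing diene and a neutral partner B. The forecaster thought C1-N6 would be the shorter forming bond there, because of the nitrogen lone pair and the polarisation of the carbon-nitrogen double bond. C8-C4 should stay longer, since it would join two carbons with a substituent on each.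

What does the saddle point look like? The calculation locates one with a single imaginary frequency of 571i cm-1, and along the path the bonds change in one stage. The reacting atoms form a ring of six atoms in it, in the endo arrangement. The new carbon-carbon contact is the longer one here, with C8-C4 measuring 2.25 Å at the transition state. The forecast of 2.40 Å for C8-C4 turned out 0.15 Å too long, which counts as a hit. The contact to nitrogen stands at C1-N6 measuring 1.93 Å. The forecast of 2.10 Å for C1-N6 turned out 0.17 Å too long. The closed ring then has C8-C4 measuring 1.55 Å at the product end of the path and C1-N6 measuring 1.46 Å.

Next comes the price of reaching that geometry. What follows is free energy (low modes after Grimme, 1 atm) at M06-2X/def2-TZVP on geometries from B3LYP-D3(BJ)/def2-SVP in the gas phase, with each barrier counted from the separated molecules, wherever nothing else is named. For the electronic climb, the 27.7 kcal/mol of electronic energy to distort partner A, the 11.9 kcal/mol of electronic energy to distort partner B and the electronic interaction energy of -13.9 kcal/mol between them add up to the barrier of 25.7 kcal/mol in electronic energy above the separated molecules at B3LYP-D3(BJ)/def2-SVP in the gas phase. On the frontier orbitals of the separate partners, the gap from the HOMO of partner A to the LUMO of partner B at B3LYP-D3(BJ)/def2-SVP, 5.8 eV, is smaller than the gap from the HOMO of partner B to the LUMO of partner A at B3LYP-D3(BJ)/def2-SVP, 6.2 eV. Partner A brings the HOMO of partner A at -5.8 eV at B3LYP-D3(BJ)/def2-SVP and the LUMO of partner A at -0.5 eV at B3LYP-D3(BJ)/def2-SVP. Partner B brings the HOMO of partner B at -6.7 eV at B3LYP-D3(BJ)/def2-SVP and the LUMO of partner B at 0.1 eV at B3LYP-D3(BJ)/def2-SVP. A surrounding continuum enters as well: going from the gas phase to a conductor-like polarizable continuum model of toluene at B3LYP-D3(BJ)/def2-SVP, in electronic energy, raises the barrier, counted from the separated molecules, by 1.1 kcal/mol. The other continuum treatment gives a second figure: going from the gas phase to the SMD (solvation model based on density) continuum model of acetonitrile at B3LYP-D3(BJ)/def2-SVP, in electronic energy, raises the barrier, counted from the separated molecules, by 1.5 kcal/mol.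

Now the figure a chemist asks for when planning the reaction. For the barrier itself, the barrier in free energy (low modes after Grimme, 1 atm) above the separated molecules in the gas phase, always with the saddle point and the minima on both sides as optimised at B3LYP-D3(BJ)/def2-SVP, comes to 41.7 kcal/mol at B3LYP-D3(BJ)/def2-SVP, 42.1 kcal/mol at B3LYP-D3(BJ)/6-31G(d), 42.9 kcal/mol at PBE0-D3(BJ)/def2-TZVP, 47.8 kcal/mol at ωB97M-V/def2-TZVP and 46.9 kcal/mol at M06-2X/def2-TZVP. The blind forecast of 27.0 kcal/mol for the barrier in free energy (low modes after Grimme, 1 atm) above the separated molecules at M06-2X/def2-TZVP//B3LYP-D3(BJ)/def2-SVP in the gas phase turned out 19.9 kcal/mol too low. For the step as a whole there is a reaction energy of -3.3 kcal/mol in free energy (low modes after Grimme, 1 atm) between the separate, relaxed molecules of the two sides at M06-2X/def2-TZVP//B3LYP-D3(BJ)/def2-SVP in the gas phase.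

That leaves the electrons at the saddle point. The charges are IAO charges and the bond orders are of Wiberg's kind, in the IAO basis, at B3LYP-D3(BJ)/def2-SVP. The two new bonds show a C8-C4 bond order of 0.33 at the transition state and a C1-N6 bond order of 0.52. The bond between the two diene double bonds stands with a C5-C9 bond order of 1.42. The three drawn double bonds come with a C8-C5 bond order of 1.39, a C9-C1 bond order of 1.38 and a C4-N6 bond order of 1.44. C8-C4 has made 35% of its change in bond order, and C1-N6 has made 51% of its change in bond order. On average the two forming bonds stand at 43% of their change in bond order. The calculation adds a synchronicity of 0.82 at the transition state. At the diene terminus the path runs from C1 with a charge of -0.32 e at the reactant end of the path to C1 with a charge of -0.19 e at the transition state. At nitrogen it runs from N6 with a charge of -0.28 e at the reactant end of the path to N6 with a charge of -0.24 e at the transition state. Across the pair, partner A carries a net charge of 0.01 e on partner A at the transition state and partner B carries a net charge of -0.01 e on partner B at the transition state. On the place of the saddle point along the path, the blind forecast that the transition state would be central holds: the transition state is central.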